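In `C=C[C:7](C(=O)OC)=[N+:1]=[N-:2]` the carbon C7 carries three groups: a vinyl group, a methyl ester and the diazo unit, with N1 bonded to C7 and N2 at the outer end. In `c1coc([C:3]#[CH:8])n1` the two alkyne carbons differ: C3 bears an oxazole ring, joined through the ring carbon that stands between the ring oxygen and the ring nitrogen, and C8 bears a hydrogen. The ends of the diazo molecule, C7 and N2, can each take one alkyne carbon, and a ring of five atoms then closes. There are two ways to pair these ends. The reaction drawn as `C=C[C:7](C(=O)OC)=[N+:1]=[N-:2].c1coc([C:3]#[CH:8])n1>>C=C[C@@:7]1(C(=O)OC)[N:1]=[N:2][CH:8]=[C:3]1c1ncco1` joins C7 to C3 and N2 to C8. This is the substituted carbon at carbon path: C3, the alkyne carbon with the oxazole ring, meets the carbon C7. The reaction drawn as `C=C[C:7](C(=O)OC)=[N+:1]=[N-:2].c1coc([C:3]#[CH:8])n1>>C=C[C@:7]1(C(=O)OC)[N:1]=[N:2][C:3](c2ncco2)=[CH:8]1` joins C7 to C8 and N2 to C3. This is the substituted carbon at nitrogen path: C3 meets the nitrogen N2. The product `C=C[C@@:7]1(C(=O)OC)[N:1]=[N:2][CH:8]=[C:3]1c1ncco1` has the oxazole ring on the ring carbon next to C7, and the product `C=C[C@@:7]1(C(=O)OC)[CH:8]=[C:3](c2ncco2)[N:2]=[N:1]1` has it on the ring carbon next to N2. On each path two bonds form and C7-N1 drops to a single bond. The alkyne triple bond becomes a ring double bond in each product. Do the two pairings differ in barrier? Which of the two products lies lower in energy?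

Both transition states have the reacting atoms in a ring of five atoms. Both are s-trans: the non-reacting carbonyl group on C7 has its oxygen on the side of its bond to C7 away from the double bond C7-N1. The bond orders are of Wiberg's kind, in the IAO basis, at B3LYP-D3(BJ)/def2-SVP. How far have the two new bonds come at each transition state? In the calculation, C7-C3 stands at 24% of its change in bond order at the transition state of the substituted carbon at carbon path, and N2-C8 stands at 36% of its change in bond order. For the other pairing, C7-C8 stands at 32% of its change in bond order at the transition state of the substituted carbon at nitrogen path, and N2-C3 stands at 26% of its change in bond order.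

Now the heights of these two saddle points, for which one convention applies: unless something else is named, an energy here is an electronic energy at ωB97M-V/def2-TZVP on geometries from B3LYP-D3(BJ)/def2-SVP in the gas phase and a barrier is counted from the separated molecules. The calculation has it that the barrier in electronic energy above the separated molecules at ωB97M-V/def2-TZVP//B3LYP-D3(BJ)/def2-SVP in the gas phase on the substituted carbon at carbon path, 18.5 kcal/mol, and that on the substituted carbon at nitrogen path, 18.2 kcal/mol, are about the same. The barrier in electronic energy above the separated molecules at ωB97M-V/def2-TZVP//B3LYP-D3(BJ)/def2-SVP in the gas phase of the substituted carbon at nitrogen path and that of the substituted carbon at carbon path lie 0.3 kcal/mol apart, which counts as about the same, and the substituted carbon at nitrogen path and the substituted carbon at carbon path lie too close to name a winner.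

What sets the two transition states apart? One question concerns the position of each along its path, and here the mean share of their change in bond order that the two forming bonds have made at the transition state of the substituted carbon at carbon path, 30%, and that at the transition state of the substituted carbon at nitrogen path, 29%, are about the same, and the transition state is early in both paths. Another concerns the synchronicity of each: the synchronicity at the transition state of the substituted carbon at carbon path, 0.81, is smaller than that at the transition state of the substituted carbon at nitrogen path, 0.90. On the side of the two rings, the reaction energy in electronic energy between the separate, relaxed molecules of the two sides at ωB97M-V/def2-TZVP//B3LYP-D3(BJ)/def2-SVP in the gas phase on the substituted carbon at nitrogen path, -45.0 kcal/mol, is higher than that on the substituted carbon at carbon path, -47.4 kcal/mol. One comparison of the two barriers remains: the barrier in electronic energy above the separated molecules at B3LYP-D3(BJ)/def2-SVP in the gas phase on the substituted carbon at carbon path, 13.1 kcal/mol, is lower than that on the substituted carbon at nitrogen path, 14.8 kcal/mol.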